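You start from the structures, with the groups beside the reacting atoms: in `C#[C:4][C:3](N)(C=C)[C-:8]=[NH2+:7]>>C#[C:4]/[C:8]([NH2:7])=[C:3](\N)C=C`, an amino group and a vinyl group sit on C3, and C3 also carries the ethynyl group through C4. The bonds that change in this step: a carbon-carbon bond forms, a carbon-carbon bond breaks, a carbon-carbon single bond becomes a double bond and a carbon-nitrogen double bond becomes a single bond; the members of its class, steps that start from one molecule, drawn from a public data set and recomputed here, share this pattern. Membership goes by the changing bonds and by which of them share an atom, not by what else the molecule bears; the largest member has 9 non-hydrogen atoms.

What do you have in the reactant? A single open-chain molecule, neutral overall, with no ring in the drawing. C3 has four neighbours, the nitrogen of the amino group, a carbon of the vinyl group, C4 and C8, and it bears no hydrogen. C4 is the inner carbon of the ethynyl group. C8 has two neighbours, C3 and N7, bears no hydrogen and carries a formal negative charge. N7 is doubly bonded to C8, bears two hydrogens and carries a formal positive charge. Which bonds change, then? You can read all four off the labels. C3-C4 breaks and C8-C4 forms, which hands the ethynyl group from C3 to C8. C3-C8 rises to a double bond, and C8-N7 drops to a single bond. What does the saddle point add to the drawing? There C3, C4 and C8 form a three-membered ring of the reacting atoms, with N7 outside it. And the product? It is open-chain and carries no formal charge: C8 now bears the ethynyl group and N7 as an amino group, and C3 bears its amino group and its vinyl group across the new double bond.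

One level throughout, B3LYP-D3(BJ)/def2-SVP, geometries and harmonic frequencies included; 298.15 K, an ideal gas at 1 atm; in this class one molecule passes through the saddle point; each barrier is taken from the minimum at the reactant end of the path. The Gibbs free energy of activation is the electronic barrier plus the changes in zero-point energy and thermal enthalpy, plus the entropy term, which is minus the temperature times the change in entropy. -1.2 kcal/mol: that is the correction of this step, whose barrier is 20.2 kcal/mol in electronic energy and 19.0 kcal/mol in free energy. 114 steps of the class are counted: their median correction is -1.3 kcal/mol, and four of five run from -2.2 kcal/mol to -0.5 kcal/mol; this step's correction lies inside that range. With only the electronic barrier of a further step in hand: take off 1.3 kcal/mol, keep 0.9 kcal/mol as margin; at least four of five counted steps lay inside. Here: 20.2 kcal/mol less 1.3 kcal/mol leaves 18.9 kcal/mol, against 19.0 kcal/mol computed: 0.1 kcal/mol apart, inside the margin.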